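`[CH:9]#[N+:5][S-:8].C/[CH:3]=[N:6]/C>>C[C@@H:3]1[S:8][N:5]=[CH:9][N:6]1C`

`N#CC[C:9]#[N+:5][S-:8].C/[CH:3]=[N:6]/C>>C[C@H:3]1[S:8][N:5]=[C:9](CC#N)[N:6]1C`

The pair shown is made of two reactions of a single class: each time, from left to right as drawn, a 1,3-dipolar cycloaddition of a nitrile sulfide to an imine.

One group is swapped between the two structures: the hydrogen member carries a hydrogen on C9, and the cyanomethyl member carries a cyanomethyl group there. On the left-hand side of each reaction stand two molecules. One is the nitrile sulfide, a chain of C9, N5 and S8 with a positive formal charge on N5 and a negative one on S8. The other is the imine, the same in the hydrogen member and the cyanomethyl member, with a double bond between C3 and N6 and a methyl group on each of these two atoms. The right-hand side of each reaction is one molecule, a five-membered ring of one sulfur, two nitrogens and two carbons, with no formal charges. Two bonds form in each member: C9-N6 and S8-C3. No bond breaks outright; C9-N5 drops from a triple to a double bond, and N6-C3 drops to a single bond. The swapped group sits on C9 on both sides, on an atom whose bonds change: its methylene carbon is bonded directly to C9, and its cyano group is attached to that methylene carbon.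

What is compared throughout is the reaction energy at B3LYP-D3(BJ)/def2-SVP in the gas phase; the same structures, optimised at B3LYP-D3(BJ)/def2-SVP, are used for both kinds of energy, and the harmonic frequencies come from that level; right-hand side less left-hand side, taken between the separate, relaxed molecules of the two sides: that is either member's reaction energy; lower means more negative or less positive, and a lower member is named only where the two differ by more than 1.0 kcal/mol; each free energy is that of ideal gases at 1 atm and 298.15 K; where two molecules become one, the free motion of two is traded for vibration in one, and the entropy so lost puts the reaction energy in free energy above the electronic one.

The reaction energies in electronic energy are -44.4 kcal/mol (the hydrogen member) and -48.4 kcal/mol (the cyanomethyl member); the cyanomethyl member's reaction energy is the lower of the two, by 4.0 kcal/mol.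

In free energy, -28.3 kcal/mol is computed as the reaction energy of the hydrogen member, -30.2 kcal/mol as that of the cyanomethyl member; the two differ by 1.9 kcal/mol, with the cyanomethyl member the lower.

On paper, the cyanomethyl member's reaction forwards and the hydrogen member's backwards add up to an exchange, whose energy is the cyanomethyl member's reaction energy less the hydrogen member's.

The shifts from electronic energy to free energy are +16.1 kcal/mol (the hydrogen member) and +18.2 kcal/mol (the cyanomethyl member); that takes the difference from -4.0 kcal/mol to -1.9 kcal/mol: a change of 2.1 kcal/mol.

For this class the count runs over 71 pairs, which draw on 58 reactions: one reaction energy shifts by 17.4 kcal/mol and a pair's difference by 0.6 kcal/mol (median sizes); in eight pairs out of ten the difference changes by 1.9 kcal/mol at most; a lower member is named in electronic energy in 54 pairs; in free energy that member stays lower in 49, gives way in none, and the call is too close in 5; this pair is one of the pairs counted for the class.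

For one more pair from the class, the difference in electronic energy serves as the estimate in free energy, to within 1.9 kcal/mol eight times out of ten; the lower member stays the lower in 49 of 54 pairs that can be ranked; one reaction energy alone shifts by 17.4 kcal/mol in the median, at least double the 0.6 kcal/mol of a difference; the counts compare one setting with the other and give no verdict on the harmonic treatment.

The rule, applied to this pair, misses by 2.1 kcal/mol, outside the 1.9 kcal/mol allowed; the ranking is the same both times: the cyanomethyl member lies lower in electronic energy and in free energy.

How often such an estimate holds was counted on some computed cases of the class; for further cases it may hold less often.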